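`Fc1ccc(CC[S@@H+:7][SiH2-:4])cc1`

The bonds at stake are S7-H7, which has to break, and Si4-H7, which has to form, in the reaction `Fc1ccc(CC[S@@H+:7][SiH2-:4])cc1>>Fc1ccc(CC[S:7][SiH3:4])cc1`. The step drawn here, read from left to right, is a shift of a hydrogen from sulfur to silicon in the Lewis adduct of a silylene with a single thiol molecule, the second half of the insertion into the S-H bond, computed in the gas phase.

Read from the left, the drawing gives S7 three neighbours: H7, Si4 and the methylene end of a two-carbon chain that leads to a benzene ring with fluorine para to the chain. S7 bears a formal positive charge, while Si4 bears a formal negative charge and two hydrogens of its own. On the right both formal charges are gone: S7 has two neighbours, Si4 and the chain, and Si4 has three hydrogens, one of them the former H7. In the drawing, H7 is the one atom that changes its bonded partner. It starts on the positively charged atom and ends on the atom that bore the negative charge. Sulfur and silicon stay joined on both sides of the arrow, the link between them is drawn single throughout, and neither the six-membered ring nor the chain carries a label. Three matters remain open for the calculation: the place of the transition state, the height of the barrier, and the energy between the two ends of the path.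

For what comes, energies are given in electronic energy at B3LYP-D3(BJ)/def2-SVP in the gas phase and a barrier is counted from the minimum at the reactant end of the path, unless something else is named. Further, charges are IAO charges and bond orders are Wiberg bond orders in the IAO basis.

The atoms to look at are S7, Si4 and H7. 11% of the way along the stretch of the path in which the bonds change, the electronic energy at B3LYP-D3(BJ)/def2-SVP in the gas phase lies 8.8 kcal/mol above the minimum at the reactant end of the path; Si4-H7 measures 2.18 Å (bond order 0.09), S7-H7 measures 1.37 Å (0.87).

Where does the transition state lie? The transition state lies at 63% of the stretch of the path in which the bonds change, and judged by how far the bond changes have come, the transition state is late.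

How high is the barrier? At that saddle point the calculation arrives at a 13.5 kcal/mol barrier in electronic energy above the minimum at the reactant end of the path at B3LYP-D3(BJ)/def2-SVP in the gas phase. Beside it stands a 17.9 kcal/mol barrier in electronic energy above the minimum at the reactant end of the path at ωB97M-V/def2-TZVP//B3LYP-D3(BJ)/def2-SVP in the gas phase.

Which lengths and bond orders do S7-H7 and Si4-H7 have at the saddle point? 63% of the way along the stretch of the path in which the bonds change, the electronic energy at B3LYP-D3(BJ)/def2-SVP in the gas phase lies 13.5 kcal/mol above the minimum at the reactant end of the path; Si4-H7 measures 1.64 Å (bond order 0.56), S7-H7 measures 1.66 Å (0.41).

The bonds to read on the descent are again S7-H7 and Si4-H7. 95% of the way along that stretch, the energy lies at 7.8 kcal/mol; Si4-H7 measures 1.51 Å (bond order 0.85), S7-H7 measures 2.01 Å (0.12).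

At 95% of that stretch the path is not yet at its end: the energy there lies 54.2 kcal/mol above the minimum at the product end of the path. The calculation gives a reaction energy of -46.4 kcal/mol in electronic energy between the minima at the two ends of the path at B3LYP-D3(BJ)/def2-SVP in the gas phase.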